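In `C=CC[N:2]=[N+:6]=[N-:1].C[C:9]([N+](=O)[O-])=[CH2:5]>>C=CC[N:2]1[N:6]=[N:1][CH2:5][C@@:9]1(C)[N+](=O)[O-]`, an allyl group sits on N2, the substituted end of the azide chain N2, N6, N1, and a methyl group and a nitro group sit on C9, the substituted carbon of the alkene, whose other carbon, C5, is a methylene end carrying two hydrogens. As drawn, from left to right, this step is a 1,3-dipolar cycloaddition of an azide to an alkene. The azide is drawn with a formal positive charge on the central nitrogen N6 and a formal negative charge on the terminal nitrogen N1, while N2 carries no charge. N2 is bonded to the allyl carbon and doubly bonded to N6, and N6 is doubly bonded to N1. The allyl group ends in a carbon-carbon double bond of its own, and this bond stands unchanged in the product. In the alkene, C9 is doubly bonded to C5, and the nitro group is attached to C9 through its nitrogen, which is drawn with a formal positive charge beside one oxygen with a formal negative charge. Two new bonds join the molecules: N2-C9 forms between the substituted azide nitrogen and the substituted alkene carbon, and N1-C5 forms between the terminal azide nitrogen and the methylene end. N2-N6 drops to a single bond, and C9-C5 drops to a single bond. N6-N1 is drawn as a double bond on both sides of the arrow. The product holds a new five-membered ring of three nitrogens and two carbons. In it N2 bears the allyl group, C9 is a stereocentre drawn with one configuration and bearing the methyl and nitro groups, C5 remains a methylene, and the formal charges of the azide are gone from N6 and N1, while the nitro group keeps its own. Counted from the separated molecules: electronic energies, gas phase, geometries from B3LYP-D3(BJ)/def2-SVP throughout. This step's barrier is 9.8 kcal/mol at B3LYP-D3(BJ)/def2-SVP and 16.0 kcal/mol at B3LYP-D3(BJ)/def2-TZVP: it moves by +6.2 kcal/mol. Over 443 steps of the class, computed alike, that change has a median of +4.2 kcal/mol; its middle eight tenths run from +3.4 kcal/mol to +5.3 kcal/mol: this step lies over the upper end of that span. The barrier at B3LYP-D3(BJ)/def2-SVP with the class's median added came within 1.1 kcal/mol of the barrier at B3LYP-D3(BJ)/def2-TZVP in eight of ten or more of these steps: allow for as much on a next step of the class. For this step the sum is 14.0 kcal/mol and the barrier at B3LYP-D3(BJ)/def2-TZVP 16.0 kcal/mol: 2.0 kcal/mol apart, outside the allowance.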